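`C[C:8](=O)[NH:6][C:7](O)=[O:5]`

Notes to self on the acyl shift pair. What stays the same in both reactions: an acyl carbon, C8, sits on N6 of a carbamic acid unit, and N6 is joined to C7, which carries a hydroxyl group and the carbonyl oxygen O5. In the step, C8 moves from nitrogen to oxygen. C8-O5 forms and N6-C8 breaks. As drawn, N6-C7 rises to a double bond and C7-O5 drops to a single bond. The reacting atoms C8, N6, C7 and O5 form a ring of four atoms at the transition state, in both members.

What is changed is the group on C8, the migrating carbon itself, an atom that takes part in both the new bond and the lost one. The methyl member is `C[C:8](=O)[NH:6][C:7](O)=[O:5]>>[H]/[N:6]=[C:7](\O)[O:5][C:8](C)=O`, starting from `CC(=O)NC(=O)O`. The hydrogen member is `O=[CH:8][NH:6][C:7](O)=[O:5]>>[H]/[N:6]=[C:7](\O)[O:5][CH:8]=O`, starting from `O=CNC(=O)O`.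

Questions to keep open while reading on. What does the group on C8 do to the barrier? How far along are the two bonds at C8 in each saddle point? Where does the charge sit on the ring atoms? Where does each step end in energy?

Convention for what comes next: energies are given in electronic energy at ωB97M-V/def2-TZVP//B3LYP-D3(BJ)/def2-SVP in the gas phase, unless something else is named, and a barrier is counted from the minimum at the reactant end of the path. For the barrier, the calculation finds that from the hydrogen member to the methyl member the barrier in electronic energy above the minimum at the reactant end of the path at ωB97M-V/def2-TZVP//B3LYP-D3(BJ)/def2-SVP in the gas phase goes down by 1.5 kcal/mol, from 47.5 kcal/mol to 46.0 kcal/mol.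

Now the transition states, one member beside the other. A note on definitions: the bond orders are of Wiberg's kind, in the IAO basis and the charges are IAO charges, at B3LYP-D3(BJ)/def2-SVP. The group stands on C8. The bonds to ask about are C8-O5 and N6-C8, and here the two members are about the same in the share of its change in bond order that C8-O5 has made and the share of its change in bond order that N6-C8 has made, all at the transition state. As for the place of the saddle point on the path, the transition state is central in both members.

Next the charges, beginning with the substituted carbon: the charge on C8 at the transition state of the methyl member, 0.53 e, is more positive than that at the transition state of the hydrogen member, 0.39 e. On the nitrogen that C8 leaves, the charge on N6 at the transition state of the methyl member, -0.51 e, is more negative than that at the transition state of the hydrogen member, -0.48 e. For the oxygen that receives C8, the methyl member shows a charge of -0.48 e on O5 at the transition state of the methyl member. The hydrogen member shows a charge of -0.46 e on O5 at the transition state of the hydrogen member.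

Where does the step end? Computed for the two products, the reaction energy in electronic energy between the minima at the two ends of the path at ωB97M-V/def2-TZVP//B3LYP-D3(BJ)/def2-SVP in the gas phase for the methyl member, 27.3 kcal/mol, is higher than that for the hydrogen member, 25.2 kcal/mol.

A check at the geometry's own level comes at the end of these notes. The methyl member has a 47.9 kcal/mol barrier in electronic energy above the minimum at the reactant end of the path at B3LYP-D3(BJ)/def2-SVP in the gas phase for the methyl member. The hydrogen member has a 49.7 kcal/mol barrier in electronic energy above the minimum at the reactant end of the path at B3LYP-D3(BJ)/def2-SVP in the gas phase for the hydrogen member.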